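`CC[C:2]#[N+:7][N-:8]C.C1COC([C:9]#[N:1])O1>>CC[c:2]1[n:7][n:8](C)[c:9](C2OCCO2)[n:1]1`

`CC[C:2]#[N+:7][N-:8]C.FC(F)(F)[C:9]#[N:1]>>CC[c:2]1[n:7][n:8](C)[c:9](C(F)(F)F)[n:1]1`

Taken from left to right as drawn, each of the two reactions is a 1,3-dipolar cycloaddition of a nitrile imine to a cyano group.

The 1,3-dioxolan-2-yl member and the trifluoromethyl member differ at one position, the group on C9: a 1,3-dioxolan-2-yl group in the one, a trifluoromethyl group in the other. On the left-hand side of each reaction stand two separate molecules. One is the same in both members, the nitrile imine with the chain C2, N7, N8, which carries an ethyl group on C2 and a methyl group on N8. The other is a nitrile, whose cyano group consists of C9 and N1, with C9 bearing the varied group. On the right-hand side stands one molecule, built on a five-membered ring of C2, N7, N8, C9 and N1. It has two bonds that the left-hand side lacks: C2-N1 and N8-C9 form. No bond between two atoms is gone. C2-N7 and N1-C9, drawn as triple bonds on the left-hand side, stand on the right-hand side as bonds of the ring. The varied group is bonded directly to C9 on both sides, an atom whose bonds change: the cyano carbon on the left, the ring carbon between N8 and N1 on the right.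

The level B3LYP-D3(BJ)/def2-SVP and the gas phase are common to the four reaction energies; both reaction energies are defined alike: the difference between the separate, relaxed molecules of the two sides, with the left-hand side subtracted; structures are not part of the comparison: reactants and products are those of B3LYP-D3(BJ)/def2-SVP, and so are the harmonic frequencies; lower means further towards the negative; at 1.0 kcal/mol or less apart, two reaction energies are too close to call; in the free energies the temperature is 298.15 K and each molecule is an ideal gas at 1 atm; two molecules end as one in both reactions: translation and rotation are given up for vibration, a loss of entropy that the free energy counts and the electronic energy does not.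

Taken in electronic energy, the reaction energy is -90.2 kcal/mol in the 1,3-dioxolan-2-yl member's case and -94.5 kcal/mol in the trifluoromethyl member's; the trifluoromethyl member's reaction energy is the lower of the two, by 4.3 kcal/mol.

For the reaction energy in free energy the calculation returns -70.3 kcal/mol for the 1,3-dioxolan-2-yl member and -76.0 kcal/mol for the trifluoromethyl member; the difference comes to 5.7 kcal/mol, and the lower value belongs to the trifluoromethyl member.

Subtracting the 1,3-dioxolan-2-yl member's reaction energy from the trifluoromethyl member's gives the energy of a formal exchange: the trifluoromethyl member's reaction forwards, the 1,3-dioxolan-2-yl member's backwards.

The shifts from electronic energy to free energy are +19.9 kcal/mol (the 1,3-dioxolan-2-yl member) and +18.5 kcal/mol (the trifluoromethyl member); the difference was -4.3 kcal/mol and becomes -5.7 kcal/mol: a change of 1.4 kcal/mol.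

From 34 reactions of this class 30 pairs were formed and counted: 0.4 kcal/mol is the median size of a difference's change, 19.2 kcal/mol that of a reaction energy's shift; in eight pairs out of ten the change is 1.1 kcal/mol or less; of 20 pairs with a lower member in electronic energy, that member is still the lower in free energy in 19, the other one in none, and the call is too close in 1; the pairs counted for the class include this pair.

Looking ahead to the next pair of this class, the difference in electronic energy is kept as the estimate in free energy, with 1.1 kcal/mol either way covering eight cases out of ten; of the 20 ranked pairs the ranking survives in 19; single reaction energies are shifted at least twice as much, 19.2 kcal/mol against 0.4 kcal/mol in the median; the accuracy of the harmonic treatment is not what these counts test.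

For this pair the rule is off by 1.4 kcal/mol, a miss outside the 1.1 kcal/mol that covers eight pairs in ten; and the trifluoromethyl member keeps the lower reaction energy from electronic energy to free energy.

How often such an estimate holds was counted on some computed cases of the class; for further cases it may hold less often.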